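`N1[C@@H](CCCC1)[C@H](c1sc(c(C)n1)CO)N[C:3]([C:6]([NH:5][c:4]1[cH:2]cc(C)cc1F)=[O:8])=[O:1]`

I count three rings. A benzene ring carries a fluorine beside C4 and a methyl opposite C4. A thiazole ring carries a methyl and a hydroxymethyl group. A piperidine ring is attached through the carbon next to its nitrogen. One stereogenic carbon joins the thiazole and the piperidine. That carbon also holds an amide nitrogen, which leads to C3. C3-C6 links two carbonyl groups, and N5 carries the chain on to the benzene ring. I draw it: `N1[C@@H](CCCC1)[C@H](c1sc(c(C)n1)CO)N[C:3]([C:6]([NH:5][c:4]1[cH:2]cc(C)cc1F)=[O:8])=[O:1]`.

No bond forms or breaks: this is a turn around the carbon-nitrogen bond of an N-aryl amide. I look at C6-N5, the part that moves. N5 holds C4 and H5. C6 holds O8 and C3. C3 holds O1 and the other amide nitrogen. Behind the coordinates and energies stands a neural network potential named OrbMol v2.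

The drawing leaves me with questions. Which groups swap sides of O8? Where do the torsions stand at the top? Does C6-N5 stretch on the way? Does N5 stay flat, or does it fold? Does C6-C3 keep its length? Does H5 stay near O1? Does the benzene ring sit still? Does the carbonyl at C3 tilt? How tall is the barrier?

I take the shape first. C4 and H5 trade places: C4 is on the side of O8 in the form it leaves, H5 in the form it reaches. The torsion angle O8-C6-N5-H5 reads 123° in the transition state, against about 175° in the form it leaves and about 0° in the form it reaches. The torsion angle O8-C6-N5-C4 goes from about 0° in the form it leaves to -114° in the transition state and to about -165° in the form it reaches. At the transition state both groups on N5 lean away from O8, one on each face of the carbonyl plane. C6-N5 is 1.35 Å in the form it leaves, 1.43 Å in the transition structure and 1.36 Å in the form it reaches. The angle sum at N5 moves from 360° through about 335° at the transition state to 359°. C6-C3 stays at 1.54 Å throughout. In the form it leaves the distance H5···O1 is 2.2 Å, at the transition state 2.6 Å, in the form it reaches 3.8 Å. The group joined through C4-N5 turns as well. The twist about C4-N5 (zero when flat) is about 60° in the form it leaves, about 20° in the transition state and about 45° in the form it reaches. The tilt about C6-C3, counted from flat, moves from about 0° through about 10° at the saddle to about 20°.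

OrbMol v2 approximates ωB97M-V in def2-TZVPD. Now I turn to the energies. The scale is gas-phase electronic energy, from the starting form. I read an 18.9 kcal/mol barrier. One starting conformer stands behind the barrier. The end lies 4.1 kcal/mol above the start. I also read a return barrier of 14.8 kcal/mol. Just one of the two paths over the top was computed.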